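Student: What actually happens in this step, drawn as `C[C@@:7]1(C2CC2)[CH:4]=[CH:1][C:6]1=O>>C/[C:7](C1CC1)=[CH:4]/[CH:1]=[C:6]=O`?

Tutor: How much of C6-C7 has gone by the time the molecule reaches the top of its climb, and what does that climb cost? Let us start with the drawing and work towards that. The ring on the left has four members: C6, C7, C4 and C1. C6 carries the carbonyl oxygen, and C7 carries a methyl group and a cyclopropyl group. C1 and C4 are joined by the ring's double bond. On the right there is an open chain, and the oxygen is still attached to C6.

Now compare the two sides bond by bond. One bond breaks as drawn: C6-C7. C4-C7 rises to a double bond, and C6-C1 rises to a double bond as well. C1-C4 drops to a single bond. The step drawn here, read from left to right, is an electrocyclic ring opening of a cyclobutenone to a vinylketene.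

So the questions are these. How far has the ring bond stretched at the transition state? Have the neighbouring bonds moved with it? Does either end of the breaking bond take on charge?

Begin with the motion itself: the saddle point has a single imaginary frequency of 601i cm-1. The reactant has C6-C7 measuring 1.58 Å at the reactant end of the path, and the optimised saddle point has C6-C7 measuring 2.09 Å at the transition state.

To follow the bonding, a word on terms: the bond orders are of Wiberg's kind, in the IAO basis and the charges are IAO charges, at B3LYP-D3(BJ)/def2-SVP. The breaking bond has a bond order of 0.41 for C6-C7 at the transition state. Put as progress, C6-C7 stands at 58% of its change in bond order. Around the rest of the ring, the same structure has a bond order of 1.33 for C6-C1, a bond order of 1.30 for C4-C7 and a bond order of 1.43 for C1-C4.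

What about the charges at the two ends of the breaking bond? The carbonyl end has a charge of 0.37 e on C6 at the reactant end of the path and a charge of 0.39 e on C6 at the transition state. At the other end the calculation has a charge of -0.01 e on C7 at the reactant end of the path and a charge of -0.04 e on C7 at the transition state.

Where between reactant and product does this structure lie? The saddle point is central, and along the path the bonds change in one stage.

That leaves the cost. For the energies, unless something else is named, an energy here is an electronic energy at M06-2X/def2-TZVP on geometries from B3LYP-D3(BJ)/def2-SVP in the gas phase and a barrier is counted from the minimum at the reactant end of the path. The climb comes out as a barrier of 29.3 kcal/mol at M06-2X/def2-TZVP//B3LYP-D3(BJ)/def2-SVP in the gas phase, in electronic energy, above the minimum at the reactant end of the path. And where does the step end? The open chain stands at a -6.0 kcal/mol reaction energy at M06-2X/def2-TZVP//B3LYP-D3(BJ)/def2-SVP in the gas phase, in electronic energy, between the minima at the two ends of the path.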